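Two bonds have to be made in `Cc1cccc([C:4]#[N+:2][S-:9])c1.CO[CH:6]=[CH2:7]>>CO[C@@H:6]1[S:9][N:2]=[C:4](c2cccc(C)c2)[CH2:7]1`: C4-C7 and S9-C6. Nothing is drawn as breaking outright. C4-N2 goes from a triple to a double bond, and C7-C6 drops to a single bond. The methoxy group stands on C6 and the methylphenyl ring on C4. The product carries a five-membered ring with sulfur and nitrogen side by side.

The step drawn here, read from left to right, is a 1,3-dipolar cycloaddition of a nitrile sulfide to an alkene.

Before anyone quotes a barrier for this step, what has to be known? Which kind of energy is meant? From which starting point is it counted? Each number needs those two answers beside it. Energies are given in electronic energy at ωB97M-V/def2-TZVP//B3LYP-D3(BJ)/def2-SVP in the gas phase, unless something else is named, and a barrier is counted from the separated molecules. On that footing the calculation arrives at a 9.4 kcal/mol barrier in electronic energy above the separated molecules at ωB97M-V/def2-TZVP//B3LYP-D3(BJ)/def2-SVP in the gas phase.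

What does a bare electronic energy leave out? Zero-point energy is the vibrational energy that a molecule keeps even at absolute zero. Counting it, the step has a 10.0 kcal/mol barrier in electronic energy with zero-point energy above the separated molecules at ωB97M-V/def2-TZVP//B3LYP-D3(BJ)/def2-SVP in the gas phase. Enthalpy is the next kind to check, and here the step shows a 9.8 kcal/mol barrier in enthalpy above the separated molecules at ωB97M-V/def2-TZVP//B3LYP-D3(BJ)/def2-SVP in the gas phase.

What happens in free energy? The step now carries a 22.1 kcal/mol barrier in free energy (harmonic, 1 atm) above the separated molecules at ωB97M-V/def2-TZVP//B3LYP-D3(BJ)/def2-SVP in the gas phase. For the calculation behind the geometries, going from electronic energy to free energy (harmonic, 1 atm) at B3LYP-D3(BJ)/def2-SVP in the gas phase raises the barrier, counted from the separated molecules, by 12.7 kcal/mol. Does the treatment of the low modes matter? The step shows a 22.8 kcal/mol barrier in free energy (low modes after Grimme, 1 atm) above the separated molecules at ωB97M-V/def2-TZVP//B3LYP-D3(BJ)/def2-SVP in the gas phase. And what of the standard state? The harmonic treatment comes to a 20.2 kcal/mol barrier in free energy (harmonic, 1 M) above the separated molecules at ωB97M-V/def2-TZVP//B3LYP-D3(BJ)/def2-SVP in the gas phase. The treatment after Grimme comes to a 20.9 kcal/mol barrier in free energy (low modes after Grimme, 1 M) above the separated molecules at ωB97M-V/def2-TZVP//B3LYP-D3(BJ)/def2-SVP in the gas phase.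

So far every count has started from the separated molecules. Yet the two partners also form a complex at the reactant end of the path, and that minimum is a starting point of its own. What does the climb look like from there? The same saddle point stands at a 15.0 kcal/mol barrier in electronic energy above the complex of the two partners at ωB97M-V/def2-TZVP//B3LYP-D3(BJ)/def2-SVP in the gas phase. The enthalpy counterpart is a 14.1 kcal/mol barrier in enthalpy above the complex of the two partners at ωB97M-V/def2-TZVP//B3LYP-D3(BJ)/def2-SVP in the gas phase. The free-energy counterpart is a 16.7 kcal/mol barrier in free energy (harmonic, 1 M) above the complex of the two partners at ωB97M-V/def2-TZVP//B3LYP-D3(BJ)/def2-SVP in the gas phase.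

What separates the two zeros in the calculation behind the geometries? Counted from the complex of the two partners the barrier in electronic energy at B3LYP-D3(BJ)/def2-SVP in the gas phase is 7.7 kcal/mol higher than counted from the separated molecules. Keep basis-set superposition in mind: with a double-zeta basis, partners that sit close use each other's basis functions, so the complex and the saddle point both come out a few kcal/mol too low relative to the separated molecules.

Where does the step lead? The step has a reaction energy in electronic energy between the minima at the two ends of the path at B3LYP-D3(BJ)/def2-SVP in the gas phase that comes to -34.5 kcal/mol. The path has a reaction energy in electronic energy between the minima at the two ends of the path at ωB97M-V/def2-TZVP//B3LYP-D3(BJ)/def2-SVP in the gas phase that comes to -44.4 kcal/mol.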